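What happens along the step `CO[C:9](=O)[C@:8]1(C)[CH:1]=[CH:3][CH:6]=[C:7]1Br>>CO[C:9](=O)[C@:7]1(Br)[C:8](C)=[CH:1][CH:3]=[CH:6]1`, and how high is its barrier?

In `CO[C:9](=O)[C@:8]1(C)[CH:1]=[CH:3][CH:6]=[C:7]1Br` the ring is a five-membered carbon ring. C8 is its one tetrahedral carbon, and it carries a methyl group and the ester group, joined through the carbonyl carbon C9. C7, a ring neighbour of C8, carries a bromine atom, and C1, the other ring neighbour of C8, carries one hydrogen. As drawn, C1 is double-bonded to C3 and C6 is double-bonded to C7. In `CO[C:9](=O)[C@@:7]1(Br)[CH:6]=[CH:3][CH:1]=[C:8]1C` the ester group and the bromine atom share C7, and the methyl group stays on C8. C9-C7 forms and C9-C8 breaks. C8-C1 rises to a double bond and C6-C3 rises to a double bond, while C7-C6 drops to a single bond and C3-C1 drops to a single bond. As drawn, from left to right, this step is a [1,5]-sigmatropic shift of an acyl group around a cyclopentadiene ring.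

From the structures one would expect a bridged transition state, with C9 bound partly to both C7 and C8. The forecaster reasoned that this bridge would look symmetric, so the transition state should sit near the middle of the path. It concluded that C9-C7 should form in step with the loss of C9-C8. The forecaster expected no intermediate and no distinct second phase behind the barrier. It argued, mistakenly, that shifts of an ester group should be easier than hydrogen shifts in the same ring; in cyclopentadienes hydrogen generally migrates more readily than an ester group. The forecaster assumed that the polar substituents would lower the barrier a bit further.

For the energies, what follows is electronic energy at B3LYP-D3(BJ)/def2-SVP in the gas phase wherever nothing else is named, with each barrier counted from the minimum at the reactant end of the path. For the bonds, the bond orders are of Wiberg's kind, in the IAO basis and the charges are IAO charges.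

On C9-C7 and C9-C8, at 3% of the stretch of the path in which the bonds change the electronic energy at B3LYP-D3(BJ)/def2-SVP in the gas phase is 9.6 kcal/mol above the minimum at the reactant end of the path, with C9-C7 at 2.26 Å (bond order 0.05), C9-C8 at 1.59 Å (0.85).

Where does the transition state lie? The transition state comes at 45% of the stretch of the path in which the bonds change. Around C9 there, at 45% of the stretch of the path in which the bonds change the electronic energy at B3LYP-D3(BJ)/def2-SVP in the gas phase is 31.2 kcal/mol above the minimum at the reactant end of the path, with C9-C7 at 1.94 Å (bond order 0.40), C9-C8 at 1.96 Å (0.39). The blind forecast that the transition state would be central holds: the two forming and breaking bonds have made 50% of their change in bond order at the transition state, on average: by that measure (under 40% early, over 60% late) it is central; where it lies on the way, in per cent of the stretch, is another measure.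

Do C9-C7 and C9-C8 change together or one after the other? The blind forecast that the two bonds would change together along the path is left without a verdict here. As for the shape of the path, the forecast that the path would run in one stage holds: along the path the bonds change in one stage.

How high is the transition state? The climb comes out as a barrier of 33.8 kcal/mol in electronic energy above the minimum at the reactant end of the path at ωB97M-V/def2-TZVP//B3LYP-D3(BJ)/def2-SVP in the gas phase. On the path itself, the climb stands at a barrier of 31.2 kcal/mol in electronic energy above the minimum at the reactant end of the path at B3LYP-D3(BJ)/def2-SVP in the gas phase. The blind forecast of 26.0 kcal/mol for the barrier in electronic energy above the minimum at the reactant end of the path at B3LYP-D3(BJ)/def2-SVP in the gas phase lies 5.2 kcal/mol under the calculated value.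

At 45% of the stretch of the path in which the bonds change the path is not yet at its end: the energy there lies 32.7 kcal/mol above the minimum at the product end of the path. The calculation gives a reaction energy of -1.5 kcal/mol in electronic energy between the minima at the two ends of the path at B3LYP-D3(BJ)/def2-SVP in the gas phase.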